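`C[Se@@:7](=[O:1])[CH2:4]/[CH:3]=[CH:2]/c1cccc(Cl)c1>>C[Se:7][O:1][C@H:2](c1cccc(Cl)c1)[CH:3]=[CH2:4]`

`C[Se@@:7](=[O:1])[CH2:4]/[CH:3]=[CH:2]/c1ccccc1Cl>>C[Se:7][O:1][C@H:2](c1ccccc1Cl)[CH:3]=[CH2:4]`

The pair shown is made of two reactions of a single class: each time, from left to right as drawn, a [2,3]-sigmatropic rearrangement of an allylic sulfoxide or selenoxide (the Mislow-Evans type).

The single change between the two structures is the ring carbon that bears chlorine in the chlorophenyl group. On the left-hand side of each reaction stands an allylic selenoxide: Se7 carries a methyl group, O1 and the methylene carbon C4, and C4 is joined to C3, which is double-bonded to C2. On the right-hand side, Se7 carries the methyl group and O1, O1 is joined to C2, and C2 is joined to C3, which is double-bonded to the terminal carbon C4. In both reactions the right-hand side has the new bond C2-O1, and C4-Se7 is lost. C3-C4 rises to a double bond, while C2-C3 and Se7-O1 each drop to a single bond. Se7 is a stereocentre on the left-hand side, and C2 is one on the right-hand side. The chlorophenyl group stands on C2 on both sides, and so on an atom whose bonds change. Chlorine stands further off, on the ring. In the 2-chlorophenyl member, the carbon bearing chlorine is the ring neighbour of the carbon bonded to C2. In the 3-chlorophenyl member, one ring carbon lies between those two.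

Reaction energies are ranked with their signs, the more negative being the lower, and not ranked at 1.0 kcal/mol or less apart; right-hand side less left-hand side, taken between the reactant and the product, each at its lowest located minimum: that is either member's reaction energy; at neither level is a structure relaxed again: reactants and products stand as optimised at B3LYP-D3(BJ)/def2-SVP; only the level changes; the reaction energies stay electronic and in the gas phase. The 3-chlorophenyl member has a reaction energy of -11.6 kcal/mol at M06-2X/def2-TZVP, the 2-chlorophenyl member one of -12.7 kcal/mol, so that the 2-chlorophenyl member lies 1.1 kcal/mol lower. The reaction energies at ωB97M-V/def2-TZVP are -12.0 kcal/mol (the 3-chlorophenyl member) and -13.1 kcal/mol (the 2-chlorophenyl member); the difference comes to 1.1 kcal/mol, and the lower value belongs to the 2-chlorophenyl member. The difference, the 2-chlorophenyl member's reaction energy less the 3-chlorophenyl member's, is itself a reaction energy: that of a formal exchange, the 2-chlorophenyl member's reaction run forwards and the 3-chlorophenyl member's run backwards. From M06-2X/def2-TZVP to ωB97M-V/def2-TZVP, -0.4 kcal/mol is the shift of the 3-chlorophenyl member's reaction energy and -0.4 kcal/mol that of the 2-chlorophenyl member's: the difference stays at -1.1 kcal/mol, the same to the tenth. In this class, where 155 pairs of 130 reactions are counted, one reaction energy shifts by 1.7 kcal/mol and a pair's difference by 0.3 kcal/mol (median sizes); in eight pairs out of ten the difference changes by 0.5 kcal/mol at most; a lower member can be named at M06-2X/def2-TZVP in 96 pairs: at ωB97M-V/def2-TZVP the same member is lower in 83, the other in none, and the call is too close in 13; this pair was itself counted for the class. Given a further pair from this class, carry the difference at M06-2X/def2-TZVP over unchanged; eight times out of ten the difference at ωB97M-V/def2-TZVP lies within 0.5 kcal/mol of that; the lower member stays the lower in 83 of 96 pairs that can be ranked; single reaction energies are shifted at least twice as much, 1.7 kcal/mol against 0.3 kcal/mol in the median; what is measured is the change of level, not the error of either level. In this pair the difference is the same to the tenth at both settings, within the rule's 0.5 kcal/mol; the ranking is the same both times: the 2-chlorophenyl member lies lower at M06-2X/def2-TZVP and at ωB97M-V/def2-TZVP.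

How often such an estimate holds was counted on some computed cases of the class; for further cases it may hold less often.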